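`C[S:1][O:8][C@H:5](c1cccnc1)[C:3]#[CH:7]`

Ring of five atoms where the bonds change: S1, O8, C5, C3, C7, then back to S1, in `C[S:1][O:8][C@H:5](c1cccnc1)[C:3]#[CH:7]>>C[S@:1]([CH:7]=[C:3]=[CH:5]c1cccnc1)=[O:8]`. The reactant first. S1 carries a methyl group and a single bond to O8, and O8 sits on C5. C5 is drawn as a stereocentre; besides O8 it holds one hydrogen, a pyridine ring and the alkyne carbon C3. The pyridine is attached through the ring carbon one atom away from its nitrogen. C3 is triple-bonded to C7, the alkyne's end carbon, which bears one hydrogen. In this step, C7-S1 forms and C5-O8 breaks. As drawn, C3-C5 rises to a double bond, O8-S1 rises to a double bond, and C7-C3 drops to a double bond. New in the product: a chain of two adjacent double bonds over C7, C3 and C5, with C7 now bearing sulfur and one hydrogen; S1, now a drawn stereocentre, bears the methyl group, O8 and C7.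

A card (the numbers of one class's reactions, counted together) of this reaction's class rests on 35 reactions that we have computed ourselves; each is, as drawn, a [2,3]-sigmatropic rearrangement of a propargylic sulfenate to an allenyl sulfoxide; all of them start from a propargylic methanesulfenate with a group on the alkyne's end carbon or the carbon that bears oxygen, or a propargylic sulfenate with a group on the alkyne's end carbon and a CH2 group on sulfur. Measured from the minimum at the reactant end of the path, every barrier here is an electronic energy at ωB97M-V/def2-TZVP//B3LYP-D3(BJ)/def2-SVP in the gas phase. Eight of ten barriers of the card lie between 15.6 kcal/mol and 23.9 kcal/mol; the median is 22.0 kcal/mol. Tried on its own members, each left out in turn, the median of the others misses the calculated barrier by 1.9 kcal/mol on the mean; 74% of these estimates lie within two kcal/mol. The estimate for this reaction is 22.1 kcal/mol: the median of the members beside it. The calculation on this reaction itself puts the barrier at 22.0 kcal/mol. Of the card's barriers eight in ten fill a range, and this one lies inside it. 0.1 kcal/mol too high: so the estimate came out, a miss smaller than the card's mean error of 1.9 kcal/mol. At the saddle point, C7-S1 measures 2.08 Å to 2.57 Å in eight of ten of the card's reactions, 2.31 Å by the card's estimate and 2.57 Å in the calculation; C5-O8 measures 1.77 Å to 1.97 Å in eight of ten of the card's reactions, 1.92 Å by the card's estimate and 1.95 Å in the calculation.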